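The diene `[CH2:1]=[CH:7]/[CH:3]=[CH:5]/C` carries a methyl group on C5 and ends in an unsubstituted methylene at C1; between them stand C3 and C7. In the ketone `C=CC(=O)[CH:6]=[CH2:8]` the carbonyl carbon is bonded to C6, C8 is the free methylene end of that vinyl arm, and a further vinyl group sits on the other side of the carbonyl carbon. The labelled reaction is `C/[CH:5]=[CH:3]/[CH:7]=[CH2:1].C=CC(=O)[CH:6]=[CH2:8]>>C=CC(=O)[C@@H:6]1[CH2:1][CH:7]=[CH:3][C@@H:5](C)[CH2:8]1`. C1-C6 forms and C5-C8 forms. C1-C7, C3-C5 and C6-C8 each drop to a single bond, and C7-C3 rises to a double bond. The product `C=CC(=O)[C@@H:6]1[CH2:1][CH:7]=[CH:3][C@@H:5](C)[CH2:8]1` is a ring of six carbon atoms, with the methyl group on C5 and the acyl group on C6, and C8 lies between these two ring atoms.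

The forecaster reasoned that this placement of methyl and acyl group is the less favourable regiochemical outcome, so that the barrier should lie somewhat above that of the best path. It expected the exo shape to cost a little more on top. For the reaction energy the forecaster thought of two pi bonds traded for two sigma bonds, and it expected the conjugation of the diene and of one enone arm to be given up. The forecaster argued that the spectator vinyl group would keep the carbonyl conjugated and would damp the energy release.

A convention comes before any energy: barriers are counted from the separated molecules; unless something else is named they are given in electronic energy, in the gas phase, at ωB97M-V/def2-TZVP//B3LYP-D3(BJ)/def2-SVP. The saddle point, an exo ring of six reacting atoms with the carbonyl group s-cis to the C6-C8 double bond, stands at a 15.7 kcal/mol barrier in electronic energy above the separated molecules at ωB97M-V/def2-TZVP//B3LYP-D3(BJ)/def2-SVP in the gas phase. Concerning this height, the blind forecast of 20.0 kcal/mol for the barrier in electronic energy above the separated molecules at ωB97M-V/def2-TZVP//B3LYP-D3(BJ)/def2-SVP in the gas phase lies 4.3 kcal/mol over the calculated value. The two sides of the equation are separated by a -45.0 kcal/mol reaction energy in electronic energy between the separate, relaxed molecules of the two sides at ωB97M-V/def2-TZVP//B3LYP-D3(BJ)/def2-SVP in the gas phase. The blind forecast of -38.0 kcal/mol for the reaction energy in electronic energy between the separate, relaxed molecules of the two sides at ωB97M-V/def2-TZVP//B3LYP-D3(BJ)/def2-SVP in the gas phase lies 7.0 kcal/mol over the calculated value.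

The same saddle point has other heights in other kinds of energy. Zero-point energy is the vibrational energy that a molecule keeps even in its lowest vibrational state. As to that correction, going from electronic energy to electronic energy with zero-point energy at B3LYP-D3(BJ)/def2-SVP in the gas phase raises the barrier, counted from the separated molecules, by 2.1 kcal/mol. With the thermal terms, going from electronic energy to enthalpy at B3LYP-D3(BJ)/def2-SVP in the gas phase raises the barrier, counted from the separated molecules, by 1.1 kcal/mol. The step to free energy is next: going from electronic energy to free energy (harmonic, 1 atm) at B3LYP-D3(BJ)/def2-SVP in the gas phase raises the barrier, counted from the separated molecules, by 14.8 kcal/mol. With the other treatment of the low modes, going from electronic energy to free energy (low modes after Grimme, 1 atm) at B3LYP-D3(BJ)/def2-SVP in the gas phase raises the barrier, counted from the separated molecules, by 15.4 kcal/mol. After the change of standard state the calculation arrives at a 28.7 kcal/mol barrier in free energy (harmonic, 1 M) above the separated molecules at ωB97M-V/def2-TZVP//B3LYP-D3(BJ)/def2-SVP in the gas phase.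

There remains the starting point of the count. The two partners form a complex ahead of the saddle point, and from it the climb amounts to a 17.4 kcal/mol barrier in electronic energy above the complex of the two partners at ωB97M-V/def2-TZVP//B3LYP-D3(BJ)/def2-SVP in the gas phase. At the level of the geometry, counted from the complex of the two partners the barrier in electronic energy at B3LYP-D3(BJ)/def2-SVP in the gas phase is 3.3 kcal/mol higher than counted from the separated molecules. Keep basis-set superposition in mind: with a double-zeta basis, partners that sit close use each other's basis functions, so the complex and the saddle point both come out a few kcal/mol too low relative to the separated molecules.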